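`CO[C:2](=[CH2:7])[N-:4][N+:6]#[C:8]c1cccnc1`

A methoxy group sits on C2. The same carbon carries the methylene end C7 through a double bond and is joined to N4, which bears the formal negative charge. Next to N4 stands N6 with the formal positive charge, and N6 is triply bonded to C8. The pyridine ring sits on C8. The open chain has C7 at one end and C8 at the other, with C2, N4 and N6 between them.

The reaction as drawn is `CO[C:2](=[CH2:7])[N-:4][N+:6]#[C:8]c1cccnc1>>CO[C:2]1=[N:4][N:6]=[C:8](c2cccnc2)[CH2:7]1`. As drawn, from left to right, this step is a 1,5-electrocyclisation of an N-vinyl nitrile imine.

Reading the two sides against each other, the bond C8-C7 forms and closes the ring. C2-C7 drops to a single bond, N4-C2 rises to a double bond, and C8-N6 goes from a triple to a double bond. The product holds a five-membered ring, with the methoxy group and the pyridine ring as its two substituents. C7 keeps its two hydrogens: no hydrogen moves, and as drawn no bond breaks. The drawing leaves the energies open, and with them the place of the transition state.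

Two conventions are needed to follow the path. Unless something else is named, an energy here is an electronic energy at B3LYP-D3(BJ)/def2-SVP in the gas phase and a barrier is counted from the minimum at the reactant end of the path. In the same way, the charges are IAO charges and the bond orders are of Wiberg's kind, in the IAO basis. Along the path the bonds change in one stage.

The bond to watch is C8-C7, the one new bond of the step. The point at 25% of the stretch of the path in which the bonds change has an electronic energy at B3LYP-D3(BJ)/def2-SVP in the gas phase of 13.0 kcal/mol above the minimum at the reactant end of the path, with 2.54 Å for C8-C7 (bond order 0.25).

Where does the transition state lie? 29% of the stretch of the path in which the bonds change lies before the transition state.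

How far has the bond change come at that saddle point? Judged by how far the bond change has come at the transition state, 24% (under 40% early, over 60% late), the transition state is early; the per cent of the stretch says where it lies on the way, which is another measure.

How high does the saddle point stand above the open chain? The climb to it comes out as a barrier of 13.1 kcal/mol at B3LYP-D3(BJ)/def2-SVP in the gas phase, in electronic energy, above the minimum at the reactant end of the path. Right beside it stands a barrier of 10.3 kcal/mol at ωB97M-V/def2-TZVP//B3LYP-D3(BJ)/def2-SVP in the gas phase, in electronic energy, above the minimum at the reactant end of the path.

Where on the path does the new ring bond reach the middle of its change? C8-C7 reaches half of its change at 49% of the stretch of the path in which the bonds change.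

The two carbons C8 and C7 are the atoms to read at that place. The point at 49% of the stretch of the path in which the bonds change has an electronic energy at B3LYP-D3(BJ)/def2-SVP in the gas phase of 8.9 kcal/mol above the minimum at the reactant end of the path, with 2.26 Å for C8-C7 (bond order 0.54).

The point at 49% of that stretch is not the path's end: its energy stands 54.6 kcal/mol above the minimum at the product end of the path. The step as a whole has a reaction energy of -45.7 kcal/mol at B3LYP-D3(BJ)/def2-SVP in the gas phase, in electronic energy, between the minima at the two ends of the path. On the same geometries the more reliable ωB97M-V/def2-TZVP gives this step a reaction energy of -57.2 kcal/mol.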